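Student: Where along the path does this ring closure reach its top, and how high is that top?

Start with what the drawing shows. The open chain is `C/[C:6](O)=[C:4](/N)[CH:9]=[O:7]`. C6 carries a methyl group and a hydroxyl group and is doubly bonded to C4. C4 carries an amino group and is singly bonded to the aldehyde carbon C9, which is doubly bonded to O7. The product is `C[C@@:6]1(O)[O:7][CH:9]=[C:4]1N`, a ring of four atoms made of C6, O7, C9 and C4. To get there, C6-O7 forms as a new bond. C6-C4 drops to a single bond, C4-C9 rises to a double bond, and C9-O7 drops to a single bond. Nothing is cut loose from the skeleton, and the reacting atoms make up a ring of four in the transition state.

What would one say from the structures alone? The forecaster reasoned that one new bond and three shifting ones in a small cycle should change in a single pass through one transition state. The forecaster argued that the amino and hydroxyl groups push electron density toward the aldehyde (a mistake for the amino group, whose lone pair donates toward C6 instead), and that this should stabilize the open chain. It reasoned that closing the ring would destroy that delocalization and would make C6 tetrahedral in a small ring. The forecaster concluded that the product should lie above the reactant, so that the transition state would look like the product. The forecaster held that the same losses should make the climb costly.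

Now walk the path. Two conventions are needed: unless something else is named, an energy here is an electronic energy at B3LYP-D3(BJ)/def2-SVP in the gas phase, and a barrier is counted from the minimum at the reactant end of the path. Also, by bond order is meant the Wiberg bond order in the IAO basis, by charge the IAO charge.

Look at the distance between the two ends of the chain where the bond changes set in: at 1% of the stretch of the path in which the bonds change the electronic energy at B3LYP-D3(BJ)/def2-SVP in the gas phase is 36.9 kcal/mol above the minimum at the reactant end of the path, with C6-O7 at 2.42 Å (bond order 0.12).

The next thing to ask is where the top sits in that stretch. The calculation finds that the transition state lies at 41% of the stretch of the path in which the bonds change. On the position: the blind forecast that the transition state would be late does not hold: judged by how far the bond changes have come, the transition state is early.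

How high is the top? The calculation gives a 46.0 kcal/mol barrier in electronic energy above the minimum at the reactant end of the path at B3LYP-D3(BJ)/def2-SVP in the gas phase. Single-point energies on the same geometries give a 43.0 kcal/mol barrier in electronic energy above the minimum at the reactant end of the path at ωB97M-V/def2-TZVP//B3LYP-D3(BJ)/def2-SVP in the gas phase. On the height: the blind forecast of 42.0 kcal/mol for the barrier in electronic energy above the minimum at the reactant end of the path at B3LYP-D3(BJ)/def2-SVP in the gas phase came out 4.0 kcal/mol too low.

Past the top, keep your eye on the same carbon-oxygen contact and go to the far end of the stretch, where the calculation finds that at 99% of the stretch of the path in which the bonds change the electronic energy at B3LYP-D3(BJ)/def2-SVP in the gas phase is 33.6 kcal/mol above the minimum at the reactant end of the path, with C6-O7 at 1.51 Å (bond order 0.82).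

That leaves the course of the path as a whole: the blind forecast that the path would run in one stage holds: the path runs in one stage.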